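A: Start from the ring as drawn, `C=[C:3]1[NH:2][N:9]=[C:1](C)[CH:4]1C`. It has five members. C3 carries an exocyclic methylene group and is bonded to N2, which bears a hydrogen. N2 is bonded to N9, and N9 is doubly bonded to C1. C1 carries a methyl group, and so does C4, the saturated carbon between C1 and C3.

B: And the products?

A: Two fragments, `C=[C:3]=[CH:4]C` and `C[C-:1]=[N+:9]=[NH:2]`. C4-C1 breaks and N2-C3 breaks. N2-N9 and C4-C3 each rise to a double bond, so C3 ends up as the middle carbon of an allene. The atoms C1, N9 and N2 leave as one three-atom piece with the methyl group still on C1.

B: What would one say from the drawings alone?

A: The forecaster reasoned that both bonds would break through one cyclic transition state, so that the path would have a single stage. It expected N2-C3 to go before C4-C1. The forecaster argued that N2-C3 sits next to the exocyclic methylene group, so that loosening it should let the allene pi system develop at once. It thought that C4-C1 would be gripped more tightly.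

B: And the position of the transition state, and its height?

A: The forecaster expected a strongly uphill fragmentation, since two sigma bonds and the ring would be traded for pi bonds. It therefore expected a late transition state. The forecaster pictured the barrier as the cost of the fragmentation plus the barrier of the reverse ring closure.

B: Then walk the path. Conventions, please.

A: On energies, what follows is electronic energy at B3LYP-D3(BJ)/def2-SVP in the gas phase wherever nothing else is named, with each barrier counted from the minimum at the reactant end of the path. On the bonding, the bond orders are of Wiberg's kind, in the IAO basis and the charges are IAO charges.

B: Look at the two ring bonds in the middle of the stretch.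

A: There, at 51% of the stretch of the path in which the bonds change the electronic energy at B3LYP-D3(BJ)/def2-SVP in the gas phase is 79.9 kcal/mol above the minimum at the reactant end of the path, with C4-C1 at 2.16 Å (bond order 0.53), N2-C3 at 2.09 Å (0.51).

B: Does the calculation give a sequence for them?

A: On the sequence: the blind forecast that N2-C3 would change before C4-C1 along the path stays open: the calculation does not settle it.

B: How many stages does the path have?

A: On the shape: the forecast that the path would run in one stage holds: the path has a single stage.

B: Where does the top lie?

A: On the position: the forecast that the transition state would be late holds: judged by how far the bond changes have come, the transition state is late.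

B: How high is it?

A: The calculation gives an 88.2 kcal/mol barrier in electronic energy above the minimum at the reactant end of the path at B3LYP-D3(BJ)/def2-SVP in the gas phase. With the second functional on the same geometry it gives a 94.4 kcal/mol barrier in electronic energy above the minimum at the reactant end of the path at ωB97M-V/def2-TZVP//B3LYP-D3(BJ)/def2-SVP in the gas phase.

B: And against the estimate from the drawings?

A: On the height: the blind forecast of 41.0 kcal/mol for the barrier in electronic energy above the minimum at the reactant end of the path at B3LYP-D3(BJ)/def2-SVP in the gas phase came out 47.2 kcal/mol too low.

B: Last, the two fragments beyond the top, near the end of the stretch. What do the two contacts and the energy look like there?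

A: According to the calculation, at 97% of the stretch of the path in which the bonds change the electronic energy at B3LYP-D3(BJ)/def2-SVP in the gas phase is 84.4 kcal/mol above the minimum at the reactant end of the path, with C4-C1 at 2.65 Å (bond order 0.06), N2-C3 at 2.63 Å (0.07).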